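Six atoms make up the ring in which the bonds change, as the bromo member draws it: `Br[c:3]1o[cH:4][cH:2][cH:7]1.C=CC(=O)[CH:8]=[CH2:1]>>C=CC(=O)[C@@H:8]1[C@H:4]2O[C@:3](Br)([CH:7]=[CH:2]2)[CH2:1]1`. C3, C7, C2 and C4 come from the furan, and C8 and C1 from one vinyl arm of the ketone. Two bonds form, C3-C1 and C4-C8. C7-C2 rises to a double bond, while C3-C7, C2-C4 and C1-C8 each drop to a single bond. The ring oxygen stays attached to C3 and C4 and ends as a bridge between them. The second vinyl arm and the carbonyl group appear unchanged on the product side.

What differs from member to member? The ketone is the same throughout, `C=CC(=O)C=C`. The one varied place is the group on C3, and C3 is itself a reacting atom. The bromo and chloro members carry a halogen there, `Br[c:3]1[cH:7][cH:2][cH:4]o1` and `Cl[c:3]1[cH:7][cH:2][cH:4]o1`. In the methoxy member, `CO[c:3]1[cH:7][cH:2][cH:4]o1`, an oxygen links a methyl group to C3. In the methylthio member, `CS[c:3]1[cH:7][cH:2][cH:4]o1`, a sulfur does that job. The drawing thus gives two pairs. C4, the other furan carbon that takes up a new bond, bears a hydrogen in all four.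

How high is the climb for each pair? The setting, unless another is named: electronic energy, ωB97M-V/def2-TZVP//B3LYP-D3(BJ)/def2-SVP, the gas phase, with a barrier measured from the separated molecules. Within the halogen pair, the calculation finds that the barrier in electronic energy above the separated molecules at ωB97M-V/def2-TZVP//B3LYP-D3(BJ)/def2-SVP in the gas phase for the bromo member, 15.5 kcal/mol, and that for the chloro member, 15.5 kcal/mol, are about the same. For the pair joined to C3 through oxygen and sulfur, the barrier in electronic energy above the separated molecules at ωB97M-V/def2-TZVP//B3LYP-D3(BJ)/def2-SVP in the gas phase for the methoxy member, 15.9 kcal/mol, and that for the methylthio member, 16.8 kcal/mol, are about the same. All four barriers lie within a range of 1.3 kcal/mol between the lowest and the highest value of the barrier in electronic energy above the separated molecules at ωB97M-V/def2-TZVP//B3LYP-D3(BJ)/def2-SVP in the gas phase in the series.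

Which other quantity changes from member to member? The reaction energy is the one to ask about now, with the same two bonds closing the same ring in every case. In rising order of the reaction energy in electronic energy between the separate, relaxed molecules of the two sides at ωB97M-V/def2-TZVP//B3LYP-D3(BJ)/def2-SVP in the gas phase: the methoxy member, -18.0 kcal/mol, and the bromo member, -17.7 kcal/mol, and the chloro member, -17.7 kcal/mol, about the same; the methylthio member, -15.4 kcal/mol.

How evenly do the two new bonds grow? The two ends of the ring differ as drawn: C3 carries the varied group and meets the methylene end C1, while C4 carries a hydrogen and meets C8, which holds the carbonyl group. By bond order is meant the Wiberg bond order in the IAO basis, at B3LYP-D3(BJ)/def2-SVP. As for the place of the saddle point on the path, the transition state is central in all four members. A single measure of evenness then sets the members side by side: in rising order of the synchronicity at the transition state: the bromo member, 0.63, and the chloro member, 0.65, and the methylthio member, 0.65, about the same; the methoxy member, 0.74.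

Which bond has come further, and by how much? The bromo member has its own answer: at the transition state of the bromo member, C4-C8 is less advanced than C3-C1. There, C3-C1 has covered 57% of the way to its product bond order at the transition state of the bromo member, while C4-C8 has covered 26% of the way to its product bond order. Turning to the methoxy member, at the transition state of the methoxy member, C3-C1 is further along than C4-C8. In the optimised structure, C3-C1 has covered 54% of the way to its product bond order at the transition state of the methoxy member, and C4-C8 has covered 31% of the way to its product bond order.

The remaining two members take up the same question. C3-C1 is further along than C4-C8 at the transition state of the chloro member, and C3-C1 is further along than C4-C8 at the transition state of the methylthio member. For the chloro member, the two forming bonds have made 42% of their change in bond order on average at the transition state of the chloro member. The methylthio member gives the same kind of average: the two forming bonds have made 43% of their change in bond order on average at the transition state of the methylthio member.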